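Question: how does the cyano group of `C#C[C@H:9](O)[C:4]#[N:2]` turn round on its carbon to give `[C-]#[N+][C@@H](O)C#C`, where on the path does the transition state lie, and how high is the barrier?

Start with what the drawn structures show. C9 is a stereocentre that carries four different things: a hydrogen, a hydroxyl group, an ethynyl group and the cyano group, which is attached through its carbon C4. C4 is triply bonded to N2. In the product the same two atoms are still triply bonded to each other, but now N2 is attached to C9 and bears a formal positive charge, while C4 is terminal and bears a formal negative charge. Two bonds change: C9-C4 breaks and C9-N2 forms. The three reacting atoms C9, C4 and N2 make up a three-membered ring in the transition state.

What would one expect from the structures alone? The forecaster pictured the cyano unit pivoting sideways while staying close to C9, so that a single bridged saddle point with no intermediate should carry the whole change. The forecaster reasoned that the hydroxyl and ethynyl groups could stabilise positive charge building on C9 as the cyano unit loosens, and it reasoned that this would bring the barrier down. The forecaster argued that cleaving a strong sigma bond through a three-centre arrangement should still be costly, and it guessed its barrier from these two considerations. The forecaster thought that the product would lie above the reactant in energy, so that the transition state should come late. The old bond was expected to be largely stretched there while the new one would only begin to shorten, so the forecaster expected the cleavage to run ahead of the bond making.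

Now follow the path from the reactant end. Two conventions are needed: what follows is electronic energy at B3LYP-D3(BJ)/def2-SVP in the gas phase wherever nothing else is named, with each barrier counted from the minimum at the reactant end of the path, and by bond order is meant the Wiberg bond order in the IAO basis. The place to look on the way up is the triangle of reacting atoms, with N2 swinging toward the stereocentre: 24% into the stretch of the path in which the bonds change, the electronic energy at B3LYP-D3(BJ)/def2-SVP in the gas phase stands at 47.7 kcal/mol above the minimum at the reactant end of the path; C9-N2 is 2.16 Å long (bond order 0.15), C9-C4 is 1.74 Å long (0.69).

Next comes the top of the path. Where does it lie? The calculation gives the answer that the transition state comes at 46% of the stretch of the path in which the bonds change. On its position, the blind forecast that the transition state would be late does not hold: judged by how far the bond changes have come, the transition state is central. The height of that point is, according to the calculation, a barrier of 54.3 kcal/mol in electronic energy above the minimum at the reactant end of the path at B3LYP-D3(BJ)/def2-SVP in the gas phase. A single-point energy on the same geometry gives a barrier of 52.0 kcal/mol in electronic energy above the minimum at the reactant end of the path at ωB97M-V/def2-TZVP//B3LYP-D3(BJ)/def2-SVP in the gas phase. On the height, the blind forecast of 40.0 kcal/mol for the barrier in electronic energy above the minimum at the reactant end of the path at B3LYP-D3(BJ)/def2-SVP in the gas phase came out 14.3 kcal/mol too low.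

Beyond the top, the same triangle is worth a second look on the product side, where C4 moves outward: 75% into the stretch of the path in which the bonds change, the electronic energy at B3LYP-D3(BJ)/def2-SVP in the gas phase stands at 46.5 kcal/mol above the minimum at the reactant end of the path; C9-N2 is 1.74 Å long (bond order 0.62), C9-C4 is 2.21 Å long (0.16).

Do the two bonds change one after the other? The calculation finds that C9-C4 reaches half of its change at 37% of the stretch of the path in which the bonds change, and that C9-N2 reaches half of its change at 63% of that stretch. On the sequence, the blind forecast that C9-C4 would change before C9-N2 along the path has the numbers leaning in its favour: they put C9-C4 ahead, though not by enough on every measure for a firm call. On the shape of the path, the forecast that the path would run in one stage holds: along the path the bonds change in one stage.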